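The question is which bonds change in the two channels that split `[H]/N=C/C(C)C(N)=O` into two molecules, and what barrier each channel has.

In `[H]/N=[CH:3]/[CH:5](C)[C:9](N)=O`, C5 carries a methyl group and has two further carbon neighbours: the imine carbon C3, which bears H3, and the amide carbon C9. The amide group on C9 appears again in `[H]/N=[CH:3]/[CH:5](C)[C:9](=[O:2])[NH2:6]`, where its nitrogen is N6 and its oxygen is O2.

Channel 1 is `[H]/N=[CH:3]/[CH:5](C)[C:9](N)=O>>C[CH:5]=[C:3]=N.N[CH:9]=O`. Here C9-H3 forms, C3-H3 breaks, C5-C9 breaks, and C5-C3 rises to a double bond. The reacting atoms form a ring of four atoms at the transition state.

Channel 2 is `[H]/N=[CH:3]/[CH:5](C)[C:9](=[O:2])[NH2:6]>>C[CH:5]=[C:9]=[O:2].[H]/N=[CH:3]/[NH2:6]`. Here N6-C3 forms, C5-C3 breaks, C9-N6 breaks, and C5-C9 rises to a double bond. At this transition state four of the five named atoms form a ring, and C9-O2, a bond that is drawn double on both sides and changes only in its computed order, lies outside it.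

The fork is therefore a choice of which atom changes partner between C3 and C9: H3 in channel 1, N6 in channel 2.

From the structures, the forecaster reasoned that neither channel would be easy, since each would need a four-centred ring. The forecaster pictured H3 bridging two carbons in channel 1. It reasoned that hydrogen would have no lone pair to soften that geometry. In channel 2 the lone pair on N6 should reach toward C3, and the forecaster argued that nitrogen would act as a genuine nucleophile there. In the forecaster's view this arrangement of orbitals would be far less forced than the hydrogen bridge. It judged that the ketene of channel 2 would be a comfortable product with a strong carbon-oxygen double bond. The forecaster expected that channel 2 would have the lower barrier, and it judged that the margin would be clear but not enormous since both would remain four-centred.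

On the energies, what follows is electronic energy at B3LYP-D3/TZVP in the gas phase wherever nothing else is named, with each barrier counted from the reactant as the data set optimised it on its own. The energies are the RGD1 data set's own, at B3LYP-D3/TZVP; the set assigned each saddle point to its reaction with a trained classifier and reports no path followed from any of them at a DFT level; bond orders and charges are ours, at B3LYP-D3(BJ)/def2-SVP on the data set's geometries. The blind forecast that channel 2 would have the lower barrier holds: the barrier in electronic energy at B3LYP-D3/TZVP in the gas phase (above the reactant as the data set optimised it on its own) on channel 1, 93.1 kcal/mol, is higher than that on channel 2, 77.0 kcal/mol. As to the size of the gap, the blind forecast of 8.0 kcal/mol for the gap by which channel 2 would lie below the other, both barriers taken in electronic energy at B3LYP-D3/TZVP in the gas phase (above the reactant as the data set optimised it on its own), came out 8.1 kcal/mol too small.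

Set side by side, the barrier in electronic energy at B3LYP-D3/TZVP in the gas phase (above the reactant as the data set optimised it on its own) of channel 2 lies 16.1 kcal/mol below that of channel 1. No winner is named among these channels: the data set holds further channels from this reactant that are not told here.

Now the saddle points themselves, for which the bond orders are of Wiberg's kind, in the IAO basis and the charges are IAO charges, at B3LYP-D3(BJ)/def2-SVP on the data set's geometries. The optimised saddle point of channel 1 shows C9-H3 at 1.25 Å and C3-H3 at 1.76 Å and C5-C9 at 1.65 Å at the transition state of channel 1. Of the two bonds to H3, C3-H3 at the transition state of channel 1, 1.76 Å, is longer than C9-H3, 1.25 Å. At the transition state of channel 1, C9-H3 is further along than C5-C9, and at the transition state of channel 1, C5-C9 is less advanced than C3-H3.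

The saddle point of channel 2 has N6-C3 at 1.61 Å and C5-C3 at 1.85 Å and C9-N6 at 1.56 Å at the transition state of channel 2. N6-C3 is further along than C5-C3 at the transition state of channel 2, and at the transition state of channel 2, C9-N6 is less advanced than N6-C3. C5-C3 and C9-N6 are about equally far along at the transition state of channel 2.

On the two carbons C5 and C9, channel 1 has a charge of -0.19 e on C5 at the transition state of channel 1 and a charge of 0.31 e on C9. The same two atoms in channel 2 carry a charge of -0.26 e on C5 at the transition state of channel 2 and a charge of 0.44 e on C9.

Viewing each saddle point as a whole, the transition state is central in both channels.

For the two product sides, the reaction energy in electronic energy at B3LYP-D3/TZVP in the gas phase (between the molecules of the two sides, each as the data set optimised it on its own) on channel 2, 34.7 kcal/mol, is higher than that on channel 1, 30.5 kcal/mol.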